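In `C[CH:9]=[C:5]=O.CCO[CH:1]=[CH2:3]>>CCO[C@@H:1]1[C:5](=O)[C@@H:9](C)[CH2:3]1` the bonds to be made are C9-C3 and C5-C1, and the double bonds to be given up are C9-C5 and C1-C3. As drawn, from left to right, this step is a [2+2] cycloaddition of a ketene with an alkene to a cyclobutanone. The ketene is `C[CH:9]=[C:5]=O`, methylketene. Its two cumulated double bonds run from C9 through C5 to the oxygen atom. C5 carries no hydrogen: its double bonds to C9 and to oxygen are all that it has. C9 bears one hydrogen and the methyl group. The alkene is `CCO[CH:1]=[CH2:3]`, ethyl vinyl ether, and its double bond joins C1 and C3. C1 bears one hydrogen and the ethoxy group, attached through its oxygen, and C3 is the methylene end, with two hydrogens. The two molecules are joined end to end in one particular way: C9, the carbon with the methyl group, bonds to the methylene end C3, and the carbonyl carbon C5 bonds to C1, the carbon with the ethoxy group. C9-C5 drops to a single bond. C1-C3 drops to a single bond. The carbon-oxygen double bond of the ketene stays in place. What is new in `CCO[C@@H:1]1[C:5](=O)[C@@H:9](C)[CH2:3]1` is a four-membered ring of carbon atoms, with a ketone carbonyl at C5, which is now bonded to both C1 and C9. C3 is now a ring methylene, and C1 and C9 are both drawn as stereocentres. Counted from the separated molecules: electronic energies, gas phase, geometries from B3LYP-D3(BJ)/def2-SVP throughout. Between B3LYP-D3(BJ)/def2-SVP and B3LYP-D3(BJ)/def2-TZVP this step's barrier moves by +3.5 kcal/mol: from 23.6 kcal/mol to 27.1 kcal/mol. Eight of ten of the 86 steps of its class computed alike show a move between +2.0 kcal/mol and +4.0 kcal/mol, with a median of +2.9 kcal/mol: this step lies inside that span. Add the class's median to a barrier at B3LYP-D3(BJ)/def2-SVP: in eight of ten or more of these steps the sum lay within 1.1 kcal/mol of the barrier at B3LYP-D3(BJ)/def2-TZVP; on a next step of the class allow for as much. On this step itself 23.6 kcal/mol with the median added gives 26.5 kcal/mol, 0.6 kcal/mol from the 27.1 kcal/mol at B3LYP-D3(BJ)/def2-TZVP: within that allowance.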